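How much energy stands between this aryl radical and the allyl group beside it? Let us write the step on the board: `C#Cc1cc2c([c:8]c1OC[CH:5]=[CH2:2])[C@]1(C#N)CC=CC3=CO[C@H](C2)[C@@H]31>>C#Cc1cc2c([c:8]3c1OC[C@H:5]3[CH2:2])[C@]1(C#N)CC=CC3=CO[C@H](C2)[C@@H]31`. Read left to right, the step is a five-membered ring closure by an aryl radical on an allyl group.

We begin with the left-hand structure. C8 is the carbon of the aromatic ring with the open valence. One of its ring neighbours bears the ether oxygen, and from that oxygen a methylene group leads to C5, which is doubly bonded to the terminal carbon C2. The other ring neighbour of C8 bears a quaternary carbon with a cyano group, and an ethynyl group sits on the ring next to the oxygen-bearing carbon. The polycyclic remainder of the molecule is drawn the same on both sides.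

Now the right-hand structure. One new bond appears, C8-C5, and nothing breaks. C5-C2 turns into a single bond, and the open valence now sits on C2.

Two questions follow from this drawing. How close have C8 and C5 come at the transition state? And how much has the double bond stretched there? We write down the double bond of the reactant: C5-C2 at 1.32 Å at the path's reactant end. The calculation places C8-C5 at 2.26 Å in the transition state, alongside C5-C2 at 1.35 Å at the saddle. Beside these we set C8-C5 at 1.52 Å at the path's product end and C5-C2 at 1.49 Å at the product end of the path.

Now we turn to the energies, where numbers mean gas-phase electronic energy, measured from the minimum on the reactant side. OrbMol v2 (a neural network potential) yielded energies and structures.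

How high is the climb? For this ring closure we find a barrier of 3.4 kcal/mol. And where does the step finish? The computation yields a reaction energy of -31.3 kcal/mol from start to end of the path. The barrier belongs to one initial conformer. The potential mimics ωB97M-V with def2-TZVPD.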